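What could the forecaster see, and what was hidden from it? It saw the drawn structures, the list of bonds that change, and the question; every number of the calculation was hidden. The reactant `C=[C:4]([C:8](=O)[OH:6])[C:9](N)=O` carries a carboxyl group and an amide group on one alkene carbon, C4. The products are `C=[C:4]=[C:8]=O` and `N[C:9](=O)[OH:6]`. To get there, C9-O6 forms, C9-C4 breaks and C8-O6 breaks, and the reacting atoms C4, C8, O6 and C9 make a ring of four.

What did the forecaster make of this? The forecaster reasoned that a four-centre path would suffer from poor orbital overlap. It reasoned that three bonds changing at once should cost energy. The forecaster held that the hydroxyl oxygen would be a poor migrating group, since its lone pairs were thought to be tied up with the carboxyl carbonyl. The forecaster argued that the amide carbon should resist attack, because the nitrogen lone pair was thought to deactivate it. The forecaster concluded that the barrier should be raised by all of these features. For the geometry, the forecaster pictured the oxygen roughly midway between C8 and C9, and it expected both partial bonds to be stretched beyond normal single bonds. The forecaster judged that the transition state would be central.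

What has to be known to test the geometry? The lengths at the saddle point come next. The calculation gives lengths of 1.59 Å for C9-O6 and 1.67 Å for C9-C4 and 2.18 Å for C8-O6 at the transition state. The stationary point has a single imaginary frequency of 421i cm-1. Where do these bonds start and end? The calculation puts C8-O6 at 1.33 Å at the reactant end of the path, and it puts C9-O6 at 1.35 Å at the product end of the path.

Lengths alone leave open how far each bond has changed. A convention is needed here: by bond order is meant the Wiberg bond order in the IAO basis, by charge the IAO charge, at B3LYP-D3(BJ)/def2-SVP. The calculation finds that C8-O6 has made 83% of its change in bond order at the transition state, and that C9-O6 has made 61% of its change in bond order. For the carbon-carbon bond, C9-C4 has made 32% of its change in bond order. As for the whole set, on average the three forming and breaking bonds stand at 59% of their change in bond order. Which motion carries the system over the top? In the calculation, of the stretching of the three forming and breaking bonds in the imaginary mode, C8-O6 makes up 56%. What happens to the oxygen on the way? The calculation gives a charge of -0.46 e on O6 at the reactant end of the path and a charge of -0.60 e on O6 at the transition state.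

How high is the climb? A second convention is needed: unless something else is named, an energy here is an electronic energy at ωB97M-V/def2-TZVP on geometries from B3LYP-D3(BJ)/def2-SVP in the gas phase, and a barrier is counted from the minimum at the reactant end of the path. The calculation gives an 85.9 kcal/mol barrier in electronic energy above the minimum at the reactant end of the path at ωB97M-V/def2-TZVP//B3LYP-D3(BJ)/def2-SVP in the gas phase. The two ends of the path are separated by a reaction energy of 45.7 kcal/mol in electronic energy between the minima at the two ends of the path at ωB97M-V/def2-TZVP//B3LYP-D3(BJ)/def2-SVP in the gas phase.

Now the guesses, one at a time. On the height: the blind forecast of 55.0 kcal/mol for the barrier in electronic energy above the minimum at the reactant end of the path at ωB97M-V/def2-TZVP//B3LYP-D3(BJ)/def2-SVP in the gas phase came out 30.9 kcal/mol too low. On the new bond to oxygen: the blind forecast of 1.90 Å for C9-O6 at the transition state came out 0.31 Å too long. On the old bond to oxygen: the forecast of 1.85 Å for C8-O6 came out 0.33 Å too short. On the place of the saddle point: the blind forecast that the transition state would be central holds: the transition state is central.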